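`Cl[C:7]#[N+:1][O-:4].CO[C@H](C)[CH:8]=[O:3]`

Which bonds between C7, O3, O4 and C8 have to be made, and which have to give way, in `Cl[C:7]#[N+:1][O-:4].CO[C@H](C)[CH:8]=[O:3]>>CO[C@H](C)[C@@H:8]1[O:4][N:1]=[C:7](Cl)[O:3]1`? The step drawn here, read from left to right, is a 1,3-dipolar cycloaddition of a nitrile oxide to a carbonyl group.

C7-O3 and O4-C8 are the two new bonds on the product side. What disappears is bond order between atoms that stay joined: C7-N1, a triple bond in the nitrile oxide, drops to a double bond, and O3-C8, the carbonyl double bond of the aldehyde, drops to a single bond. Two molecules stand on the left. The nitrile oxide `[O-:4][N+:1]#[C:7]Cl` is a chain of chlorine, C7, N1 and O4, with a formal positive charge on N1 and a formal negative charge on O4. The aldehyde `CO[C@H](C)[CH:8]=[O:3]` has a carbonyl carbon, C8, that carries a hydrogen and a stereocentre bearing a methoxy group and a methyl group. One molecule stands on the right, `CO[C@H](C)[C@@H:8]1[O:4][N:1]=[C:7](Cl)[O:3]1`, with no formal charge on any atom. Its five-membered ring is made up of C8, O4, N1, C7 and O3, and the chlorine sits on C7. C8, drawn with no stereo mark in the aldehyde, is a stereocentre in the product, with its hydrogen and side chain in the configuration drawn.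

Electronic energies in the gas phase are used throughout; the geometries come from B3LYP-D3(BJ)/def2-SVP and stay the same at both levels; by reaction energy is meant the difference between the separate, relaxed molecules of the two sides. From B3LYP/def2-SVP to B3LYP-D3(BJ)/def2-SVP this step's reaction energy goes from -37.0 kcal/mol to -41.8 kcal/mol; that is a shift of -4.8 kcal/mol. Within the class, over 73 counted steps, the shift has a median of -5.1 kcal/mol, eight of ten from -5.7 kcal/mol to -4.2 kcal/mol; among those counted, this step lies inside that span. As to a further step of the class, take 5.1 kcal/mol off the value at B3LYP/def2-SVP, and the result estimates that step's reaction energy at B3LYP-D3(BJ)/def2-SVP, allowing 0.9 kcal/mol, that span's farthest reach from its median; what the margin covers is the shift's spread among the counted steps, not the error of either level. On this step: -37.0 kcal/mol less 5.1 kcal/mol gives -42.1 kcal/mol; at B3LYP-D3(BJ)/def2-SVP the calculation gives -41.8 kcal/mol; the two values lie 0.3 kcal/mol apart, inside the margin. With the geometries unchanged, a better level, ωB97M-V/def2-TZVP, gives this step a reaction energy of -49.7 kcal/mol.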